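Student: Given `c1coc(-[c:2]2nc[cH:8][n:1][n:5]2)c1.COCC[C:3]#[CH:9]>>COCC[c:3]1[c:2](-c2ccco2)nc[cH:8][cH:9]1.[N:1]#[N:5]`, what changes, in which sequence, and how high is the barrier?

Tutor: Begin with the frontier orbitals of the two molecules: partner A is `c1coc(-[c:2]2nc[cH:8][n:1][n:5]2)c1`, which bears N1, C2, N5 and C8, and partner B is `[CH:9]#[C:3]CCOC`, which bears C3 and C9. Partner A has the HOMO of partner A at -6.4 eV at B3LYP-D3(BJ)/def2-SVP and the LUMO of partner A at -2.1 eV at B3LYP-D3(BJ)/def2-SVP. Partner B has the HOMO of partner B at -7.0 eV at B3LYP-D3(BJ)/def2-SVP and the LUMO of partner B at 0.9 eV at B3LYP-D3(BJ)/def2-SVP. Pair the orbitals across the two molecules, and the gap from the HOMO of partner B to the LUMO of partner A at B3LYP-D3(BJ)/def2-SVP, 4.9 eV, is smaller than the gap from the HOMO of partner A to the LUMO of partner B at B3LYP-D3(BJ)/def2-SVP, 7.3 eV. Keep one question open for now: in which direction do electrons move?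

Next, read the drawing. Partner A is a six-membered ring holding three nitrogens. N1 and N5 are neighbours, C2 is joined to N5, and C8 is joined to N1. A furan ring stands on C2. In partner B, C3 carries the methoxyethyl chain and C9 carries a hydrogen. C2-C3 and C8-C9 form, C2-N5 and N1-C8 break, and N1 and N5 leave as dinitrogen.

The step drawn here, read from left to right, is a Diels-Alder reaction of a triazine or pyridazine with an alkyne in which dinitrogen leaves in the same kinetic step. From the saddle point the path followed at this level leads down to the aromatic ring and dinitrogen and passes the bicyclic adduct's geometry without stopping at a minimum.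

The two ring bonds give the starting point: C2-N5 measuring 1.34 Å at the reactant end of the path and N1-C8 measuring 1.33 Å. How long are the four bonds once the partners meet at the saddle point? The optimised structure has C2-C3 at 2.37 Å and C8-C9 at 2.02 Å and C2-N5 at 1.39 Å and N1-C8 at 1.39 Å at the transition state.

How far has each bond come? By bond order is meant the Wiberg bond order in the IAO basis, by charge the IAO charge, at B3LYP-D3(BJ)/def2-SVP. Of the two new bonds, the bond order of C2-C3 at the transition state, 0.26, is smaller than that of C8-C9, 0.43. The four forming and breaking bonds have made 20% of their change in bond order on average at the transition state, and the saddle point is early. As for the sequence, along the path N1-C8 lags behind C8-C9, and along the path N1-C8 and C2-N5 change together. The path runs in two stages through a single transition state, with no minimum between them.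

What motion carries the system across the saddle? The structure has a single imaginary frequency of 505i cm-1, and C8-C9 makes up 72% of the stretching of the four forming and breaking bonds in the imaginary mode.

Now the open question about the electrons. Partner B has given up 0.08 e of charge at the transition state, and partner A has taken up 0.08 e of charge at the transition state.

How high is the climb? For the energies, the level is ωB97M-V/def2-TZVP//B3LYP-D3(BJ)/def2-SVP in the gas phase, the energies are given in free energy (low modes after Grimme, 1 M) and a barrier is counted from the separated molecules, unless something else is named. The calculation arrives at a 37.3 kcal/mol barrier in free energy (low modes after Grimme, 1 M) above the separated molecules at ωB97M-V/def2-TZVP//B3LYP-D3(BJ)/def2-SVP in the gas phase.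

And where does the step end? Its end point lies at a -94.8 kcal/mol reaction energy in free energy (low modes after Grimme, 1 M) between the separate, relaxed molecules of the two sides at ωB97M-V/def2-TZVP//B3LYP-D3(BJ)/def2-SVP in the gas phase.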